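Which bonds have to be made and broken in `C[NH:9][C:2]#N.[H]/N=[CH:8]/[O:6]N>>[H]/N=[CH:8]/[NH:9]C.N#[C:2][O:6]N`? Read the labels with me: N9-C8 forms, C2-O6 forms, C8-O6 breaks and N9-C2 breaks. What is attached to what at the start? On the left, N9 carries the methyl group and a hydrogen, and it is joined to C2, the carbon of the cyano group. In the partner, C8 has a double bond to nitrogen and a single bond to O6, and O6 carries an amino group. On the right, N9 is bonded to C8, and C2 is bonded to O6. So the two molecules exchange partners: the methylamino group ends up on C8 and the cyano group on O6.

Where do these four changes meet? At the saddle point, N9, C2, O6 and C8 form a ring of four atoms. That saddle point and the minima on both sides were optimised at B3LYP-D3(BJ)/def2-SVP in gas phase. Now you have three questions. How high does the saddle point stand above the two molecules? How large is the reaction energy? And how far do those numbers differ from one level to the next?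

Take one convention for what comes now: barriers are counted from the separated molecules; unless something else is named they are given in electronic energy, in the gas phase, at B3LYP-D3(BJ)/def2-SVP. For this step, the calculation gives a barrier in electronic energy above the separated molecules at B3LYP-D3(BJ)/def2-SVP in the gas phase that comes to 59.0 kcal/mol. The step also carries a 9.3 kcal/mol reaction energy in electronic energy between the separate, relaxed molecules of the two sides at B3LYP-D3(BJ)/def2-SVP in the gas phase.

Now keep the optimised structures and change the level. What does a single point at B3LYP/def2-SVP make of them? It returns a barrier in electronic energy above the separated molecules at B3LYP/def2-SVP//B3LYP-D3(BJ)/def2-SVP in the gas phase that comes to 65.4 kcal/mol. For the reaction, it has a 9.2 kcal/mol reaction energy in electronic energy between the separate, relaxed molecules of the two sides at B3LYP/def2-SVP//B3LYP-D3(BJ)/def2-SVP in the gas phase. In electronic energy in the gas phase, the change from B3LYP-D3(BJ)/def2-SVP to B3LYP/def2-SVP//B3LYP-D3(BJ)/def2-SVP raises the barrier, counted from the separated molecules, by 6.4 kcal/mol.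

One more level remains. What do you read there? This single point returns a barrier in electronic energy above the separated molecules at M06-2X/def2-TZVP//B3LYP-D3(BJ)/def2-SVP in the gas phase that comes to 64.5 kcal/mol. For the reaction, it has a 10.1 kcal/mol reaction energy in electronic energy between the separate, relaxed molecules of the two sides at M06-2X/def2-TZVP//B3LYP-D3(BJ)/def2-SVP in the gas phase. In electronic energy in the gas phase, the change from B3LYP-D3(BJ)/def2-SVP to M06-2X/def2-TZVP//B3LYP-D3(BJ)/def2-SVP raises the barrier, counted from the separated molecules, by 5.5 kcal/mol.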